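Let us begin with what the drawing gives us. On the board we have `CC[C:9]#[N+:7][N-:1]C.[CH2:8]=[O:3]>>CC[C:9]1=[N:7][N:1](C)[CH2:8][O:3]1`. In `CC[C:9]#[N+:7][N-:1]C` an ethyl group sits on C9, a methyl group sits on N1, and N7 stands between C9 and N1. The partner `[CH2:8]=[O:3]` carries two hydrogens on C8. Now we make one change: we take `C[CH:8]=[O:3]` as the partner, with a methyl group on C8 in place of one hydrogen, and everything else stays as drawn. We call the two reactions the hydrogen member and the methyl member.

In both, two bonds form, C9-O3 and N1-C8, while O3-C8 drops to a single bond and C9-N7 drops from a triple to a double bond. The product `CC[C:9]1=[N:7][N:1](C)[CH2:8][O:3]1` is a ring of five atoms, and `CC[C:9]1=[N:7][N:1](C)[C@@H:8](C)[O:3]1` is the same ring with the methyl group on C8. The varied group stands directly on a reacting atom: C8 gains a bond to N1.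

That leaves us some questions for the board. What does this one group do to the barrier? Does it touch N1-C8 alone, or C9-O3 as well? And where does each reaction end?

We start with the energies. Energies are given in electronic energy at ωB97M-V/def2-TZVP//B3LYP-D3(BJ)/def2-SVP in the gas phase, unless something else is named, and a barrier is counted from the separated molecules. In the calculation, going from the hydrogen member to the methyl member raises the barrier in electronic energy above the separated molecules at ωB97M-V/def2-TZVP//B3LYP-D3(BJ)/def2-SVP in the gas phase by 2.7 kcal/mol, from -1.8 kcal/mol to 0.9 kcal/mol.

Now we turn to the two transition states. Bond orders are Wiberg bond orders in the IAO basis, at B3LYP-D3(BJ)/def2-SVP. The transition state is early in both members.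

The methyl group stands on C8. The next bond to ask about is N1-C8. We look at the hydrogen member, which shows lengths of 2.25 Å for C9-O3 and 2.10 Å for N1-C8 at the transition state of the hydrogen member, and at the methyl member, which shows lengths of 2.21 Å for C9-O3 and 2.11 Å for N1-C8 at the transition state of the methyl member. How do the two members compare in N1-C8, and in the bond orders of the two new bonds? Here we find that the two members are about the same in the N1-C8 distance, the share of its change in bond order that C9-O3 has made and the share of its change in bond order that N1-C8 has made, all at the transition state.

Then we take C9-O3, which forms at O3, the neighbour of C8. Side by side, C9-O3 at the transition state of the methyl member, 2.21 Å, is shorter than that bond at the transition state of the hydrogen member, 2.25 Å.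

Where does each reaction end? Both arrive at the ring we drew, and the reaction energy in electronic energy between the separate, relaxed molecules of the two sides at ωB97M-V/def2-TZVP//B3LYP-D3(BJ)/def2-SVP in the gas phase for the methyl member, -62.5 kcal/mol, is higher than that for the hydrogen member, -65.4 kcal/mol.

One pair of barriers remains for us to read. The barrier in electronic energy above the separated molecules at B3LYP-D3(BJ)/def2-SVP in the gas phase for the methyl member, -1.1 kcal/mol, is higher than that for the hydrogen member, -3.8 kcal/mol.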